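`COC[C:1]1=[CH:5][C@H:9](c2ccccc2)[N:8]=[N:6][CH2:4]1`

A phenyl group sits on C9, the ring carbon bonded to N8. A methoxymethyl group sits on C1, and C1 is bonded to C4, a plain methylene that carries N6. The reactant ring has six members and holds one carbon-carbon double bond and one nitrogen-nitrogen double bond. As drawn, the reaction is `COC[C:1]1=[CH:5][C@H:9](c2ccccc2)[N:8]=[N:6][CH2:4]1>>COC[C:1](/[CH:5]=[CH:9]/c1ccccc1)=[CH2:4].[N:8]#[N:6]`. The step drawn here, read from left to right, is a retro-Diels-Alder loss of dinitrogen from a 3,6-dihydropyridazine to a diene. Here C9-N8 and C4-N6 break, and the two nitrogens leave as dinitrogen. C9-C5 and C1-C4 rise to double bonds, C5-C1 drops to a single bond, and N6-N8 rises to a triple bond.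

From these structures one would expect the barrier to be set by the partial breaking of two sigma bonds ahead of the full formation of the nitrogen-nitrogen triple bond. The forecaster reasoned that the phenyl group on C9 would lower the barrier through conjugation with the developing C5-C9 double bond. The forecaster expected the reaction to run strongly downhill. The forecaster reasoned that the dinitrogen triple bond and the conjugated diene extended into the phenyl ring would supply that drive.

For the numbers that follow, energies are given in electronic energy at ωB97M-V/def2-TZVP//B3LYP-D3(BJ)/def2-SVP in the gas phase, unless something else is named, and a barrier is counted from the reactant at its lowest located minimum. The calculation finds a 10.6 kcal/mol barrier in electronic energy above the reactant at its lowest located minimum at ωB97M-V/def2-TZVP//B3LYP-D3(BJ)/def2-SVP in the gas phase. The blind forecast of 27.0 kcal/mol for the barrier in electronic energy above the reactant at its lowest located minimum at ωB97M-V/def2-TZVP//B3LYP-D3(BJ)/def2-SVP in the gas phase lies 16.4 kcal/mol over the calculated value. Across the levels, with the saddle point and the minima on both sides kept as optimised at B3LYP-D3(BJ)/def2-SVP, the barrier in electronic energy above the reactant at its lowest located minimum in the gas phase comes to 6.1 kcal/mol at B3LYP-D3(BJ)/def2-SVP, 6.1 kcal/mol at B3LYP/6-31G(d), 5.3 kcal/mol at B3LYP-D3(BJ)/def2-TZVP, 9.6 kcal/mol at PBE0-D3(BJ)/def2-SVP and 10.6 kcal/mol at ωB97M-V/def2-TZVP.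

The shifts from the level of the geometries come next. Going from B3LYP-D3(BJ)/def2-SVP to B3LYP/6-31G(d)//B3LYP-D3(BJ)/def2-SVP, in electronic energy in the gas phase, moves the barrier, counted from the reactant at its lowest located minimum, by 0.0 kcal/mol, which counts as about the same. Likewise, going from B3LYP-D3(BJ)/def2-SVP to B3LYP-D3(BJ)/def2-TZVP//B3LYP-D3(BJ)/def2-SVP, in electronic energy in the gas phase, moves the barrier, counted from the reactant at its lowest located minimum, by 0.8 kcal/mol, which counts as about the same. For the third comparison, going from B3LYP-D3(BJ)/def2-SVP to PBE0-D3(BJ)/def2-SVP//B3LYP-D3(BJ)/def2-SVP, in electronic energy in the gas phase, raises the barrier, counted from the reactant at its lowest located minimum, by 3.5 kcal/mol.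

Continuum solvent models come last. For acetonitrile, going from the gas phase to a conductor-like polarizable continuum model of acetonitrile at B3LYP-D3(BJ)/def2-SVP, in electronic energy, raises the barrier, counted from the reactant at its lowest located minimum, by 1.1 kcal/mol, and going from the gas phase to the SMD (solvation model based on density) continuum model of acetonitrile at B3LYP-D3(BJ)/def2-SVP, in electronic energy, raises the barrier, counted from the reactant at its lowest located minimum, by 1.7 kcal/mol. For toluene, going from the gas phase to a conductor-like polarizable continuum model of toluene at B3LYP-D3(BJ)/def2-SVP, in electronic energy, moves the barrier, counted from the reactant at its lowest located minimum, by 0.6 kcal/mol, which counts as about the same, while going from the gas phase to the SMD (solvation model based on density) continuum model of toluene at B3LYP-D3(BJ)/def2-SVP, in electronic energy, raises the barrier, counted from the reactant at its lowest located minimum, by 1.2 kcal/mol.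

The remaining question is where the step leads. The step ends with a reaction energy in electronic energy between the minima at the two ends of the path at ωB97M-V/def2-TZVP//B3LYP-D3(BJ)/def2-SVP in the gas phase that comes to -39.0 kcal/mol. The same path has a reaction energy in electronic energy between the minima at the two ends of the path at B3LYP-D3(BJ)/def2-SVP in the gas phase that comes to -37.2 kcal/mol. The step also has a reaction energy in electronic energy between the separate, relaxed molecules of the two sides at ωB97M-V/def2-TZVP//B3LYP-D3(BJ)/def2-SVP in the gas phase that comes to -38.9 kcal/mol. The blind forecast of -45.0 kcal/mol for the reaction energy in electronic energy between the separate, relaxed molecules of the two sides at ωB97M-V/def2-TZVP//B3LYP-D3(BJ)/def2-SVP in the gas phase lies 6.1 kcal/mol under the calculated value.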